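Good morning, everyone; let us begin at the reactant end of the path, with every bond still exactly as drawn. You have two partners in front of you, and the whole step looks like this: `CC(C)(C)[O-:2].C1CC[CH:9]([Br:8])C1>>CC(C)(C)[O:2][CH:9]1CCCC1.[Br-:8]`. Take the left side first. The anion `CC(C)(C)[O-:2]` carries its negative charge on oxygen, labelled O2, and O2 is bonded to a carbon that holds three methyl groups. The second partner, `[Br:8][CH:9]1CCCC1`, is a five-membered ring of carbons. One ring carbon, labelled C9, bears the bromine Br8 and one hydrogen. Now look at the right side. There O2 is bonded to C9, and Br8 stands alone as bromide, with the negative charge. Read across the arrow and you can name the changes yourself: O2-C9 forms, C9-Br8 breaks, and every other bond stays as it was.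

What kind of step is this? The step drawn here, read from left to right, is a bimolecular nucleophilic substitution of an alkyl halide by an anion.

We need two conventions for the walk along the path. Unless something else is named, an energy here is an electronic energy at B3LYP-D3(BJ)/ma-def2-SVP (with p functions on hydrogen) in a conductor-like polarizable continuum model of acetonitrile, and a barrier is counted from the complex of the two partners; the geometries were optimised in that medium too. The bond orders are of Wiberg's kind, in the IAO basis and the charges are IAO charges.

Now walk along the path with your eyes on O2-C9 and C9-Br8. 25% into the stretch of the path in which the bonds change, the electronic energy at B3LYP-D3(BJ)/ma-def2-SVP (with p functions on hydrogen) in a conductor-like polarizable continuum model of acetonitrile stands at 7.9 kcal/mol above the complex of the two partners; O2-C9 is 2.59 Å long (bond order 0.13), C9-Br8 is 2.38 Å long (0.59).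

Where does the transition state lie? The transition state lies at 30% of the stretch of the path in which the bonds change. How high does it stand? The calculation gives a barrier of 8.2 kcal/mol in electronic energy above the complex of the two partners at B3LYP-D3(BJ)/ma-def2-SVP (with p functions on hydrogen) in a conductor-like polarizable continuum model of acetonitrile. Beside that figure stands a barrier of 10.6 kcal/mol in electronic energy above the complex of the two partners at ωB97M-V/def2-TZVP//B3LYP-D3(BJ)/ma-def2-SVP (with p functions on hydrogen) in a conductor-like polarizable continuum model of acetonitrile.

Stay for a moment with the two labelled bonds, O2-C9 and C9-Br8. Do they change together or one after the other? Along the path O2-C9 lags behind C9-Br8. At which point is each of them half changed? C9-Br8 is half changed at 34% of the stretch of the path in which the bonds change, and O2-C9 is half changed at 56% of that stretch. And at the transition state, which of the two has come further? At the transition state, O2-C9 is less advanced than C9-Br8. How far along are they there, by bond order? The two forming and breaking bonds have made 31% of their change in bond order at the transition state, on average: by that measure (under 40% early, over 60% late) it is early; where it lies on the way, in per cent of the stretch, is another measure. The path runs in one stage.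

Go on past the transition state and look once more at C9, with its neighbours O2 and Br8. 76% into the stretch of the path in which the bonds change, the electronic energy at B3LYP-D3(BJ)/ma-def2-SVP (with p functions on hydrogen) in a conductor-like polarizable continuum model of acetonitrile stands at 12.4 kcal/mol below the complex of the two partners; O2-C9 is 1.92 Å long (bond order 0.68), C9-Br8 is 2.95 Å long (0.06). The point at 76% of that stretch is not the path's end: its energy stands 38.2 kcal/mol above the minimum at the product end of the path. For the whole step the calculation finds a reaction energy of -50.6 kcal/mol in electronic energy between the minima at the two ends of the path at B3LYP-D3(BJ)/ma-def2-SVP (with p functions on hydrogen) in a conductor-like polarizable continuum model of acetonitrile.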